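In `C/[N+:4]([O-:5])=[CH:3]/c1ccccc1Cl.c1coc([C:9]#[CH:6])n1>>C[N:4]1[O:5][C:9](c2ncco2)=[CH:6][C@H:3]1c1ccccc1Cl` you have two bonds to make, C3-C6 and O5-C9, and the drawing shows no bond that goes away entirely. What else changes on the way across? C3-N4 is drawn double on the left and single on the right, and C6-C9 is drawn triple on the left and double on the right. The step drawn here, read from left to right, is a 1,3-dipolar cycloaddition of a nitrone to an alkyne.

Follow the atoms round. N4 carries the methyl group and is bonded to O5, which bears the negative charge, and C3 carries the chlorophenyl ring. In the other molecule, C9 is the alkyne carbon attached to the ring holding oxygen and nitrogen, and C6 is the alkyne carbon with the hydrogen. So O5 ends up on C9, C3 ends up on C6, and the product holds a five-membered ring of N4, O5, C9, C6 and C3.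

Where does the geometry come from? The saddle point and the minima on both sides were optimised at B3LYP-D3(BJ)/def2-SVP in the gas phase, and at that saddle point the reacting atoms form a ring of five atoms. Two questions are open. How high is the barrier at that level, and what is the reaction energy? And what do other levels give as single points on those structures?

One convention comes before any energy: unless the sentence names something else, read every energy as electronic energy at B3LYP-D3(BJ)/def2-SVP in the gas phase and every barrier as measured from the separated molecules. For this step the calculation gives a barrier that comes to 8.8 kcal/mol in electronic energy above the separated molecules at B3LYP-D3(BJ)/def2-SVP in the gas phase. Across the step you find a reaction energy that comes to -46.5 kcal/mol in electronic energy between the separate, relaxed molecules of the two sides at B3LYP-D3(BJ)/def2-SVP in the gas phase.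

Now leave the structures alone and change the level, taking one functional name after another and, within each name, one basis set after another. What does B3LYP/6-31G(d) give? You get a barrier that comes to 16.5 kcal/mol in electronic energy above the separated molecules at B3LYP/6-31G(d)//B3LYP-D3(BJ)/def2-SVP in the gas phase. Beside it stands a reaction energy that comes to -40.9 kcal/mol in electronic energy between the separate, relaxed molecules of the two sides at B3LYP/6-31G(d)//B3LYP-D3(BJ)/def2-SVP in the gas phase. Set that barrier against the starting one: with B3LYP-D3(BJ)/def2-SVP as the reference, B3LYP/6-31G(d)//B3LYP-D3(BJ)/def2-SVP gives a barrier, counted from the separated molecules, that is 7.7 kcal/mol higher, in electronic energy in the gas phase.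

Next, what about M06-2X/6-31G(d)? Here you have a barrier that comes to 10.9 kcal/mol in electronic energy above the separated molecules at M06-2X/6-31G(d)//B3LYP-D3(BJ)/def2-SVP in the gas phase. The two sides of the step give a reaction energy that comes to -54.2 kcal/mol in electronic energy between the separate, relaxed molecules of the two sides at M06-2X/6-31G(d)//B3LYP-D3(BJ)/def2-SVP in the gas phase. Again against the starting level, with B3LYP-D3(BJ)/def2-SVP as the reference, M06-2X/6-31G(d)//B3LYP-D3(BJ)/def2-SVP gives a barrier, counted from the separated molecules, that is 2.1 kcal/mol higher, in electronic energy in the gas phase.

Same name, other basis set: what now? On those geometries you now have a barrier that comes to 15.3 kcal/mol in electronic energy above the separated molecules at M06-2X/def2-TZVP//B3LYP-D3(BJ)/def2-SVP in the gas phase. For the two sides you write down a reaction energy that comes to -46.9 kcal/mol in electronic energy between the separate, relaxed molecules of the two sides at M06-2X/def2-TZVP//B3LYP-D3(BJ)/def2-SVP in the gas phase. As a shift, with B3LYP-D3(BJ)/def2-SVP as the reference, M06-2X/def2-TZVP//B3LYP-D3(BJ)/def2-SVP gives a barrier, counted from the separated molecules, that is 6.5 kcal/mol higher, in electronic energy in the gas phase.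

That leaves one name with its two basis sets. Take PBE0-D3(BJ)/def2-SVP and you have a barrier that comes to 7.2 kcal/mol in electronic energy above the separated molecules at PBE0-D3(BJ)/def2-SVP//B3LYP-D3(BJ)/def2-SVP in the gas phase. Its counterpart for the whole step is a reaction energy that comes to -54.3 kcal/mol in electronic energy between the separate, relaxed molecules of the two sides at PBE0-D3(BJ)/def2-SVP//B3LYP-D3(BJ)/def2-SVP in the gas phase. You can state the shift too: with B3LYP-D3(BJ)/def2-SVP as the reference, PBE0-D3(BJ)/def2-SVP//B3LYP-D3(BJ)/def2-SVP gives a barrier, counted from the separated molecules, that is 1.6 kcal/mol lower, in electronic energy in the gas phase.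

And the last level on those geometries? It brings a barrier that comes to 11.4 kcal/mol in electronic energy above the separated molecules at PBE0-D3(BJ)/def2-TZVP//B3LYP-D3(BJ)/def2-SVP in the gas phase. The step as a whole comes out with a reaction energy that comes to -49.2 kcal/mol in electronic energy between the separate, relaxed molecules of the two sides at PBE0-D3(BJ)/def2-TZVP//B3LYP-D3(BJ)/def2-SVP in the gas phase. Put this barrier beside the starting one as well: with B3LYP-D3(BJ)/def2-SVP as the reference, PBE0-D3(BJ)/def2-TZVP//B3LYP-D3(BJ)/def2-SVP gives a barrier, counted from the separated molecules, that is 2.6 kcal/mol higher, in electronic energy in the gas phase.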